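Which bonds have to be made and broken between the named atoms of `CC[CH:9]=[O:8].C[CH:3]([C:7](N)=O)[CH3:2]>>C[CH:3]=[CH2:2].CC[CH:9]([OH:8])[C:7](N)=O`, and how high is the barrier of this step?

A class here gathers steps in which the same bonds change; in this step a carbon-carbon bond forms, a hydrogen-oxygen bond forms, a carbon-carbon bond breaks, a carbon-hydrogen bond breaks, a carbon-carbon single bond becomes a double bond and a carbon-oxygen double bond becomes a single bond; its fellow members are steps that start from two molecules, from a public data set, recomputed here. Of a structure only the changing bonds, and which of them have an atom in common, decide on membership; 10 non-hydrogen atoms is the largest member's size.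

The bonds to be made are C7-C9 and H2-O8; the bonds to be broken are C3-C7 and C2-H2. One molecule is propanal: C9 is its carbonyl carbon, double-bonded to O8, and it bears one hydrogen and an ethyl group. The other molecule is isobutyramide. Its C3 is a methine carbon joined to C7, to the methyl carbon C2 and to a second methyl group. H2 is one of the three hydrogens on C2. C7 is the amide carbon, and it bears an amino group and a carbonyl oxygen. In this step C7 exchanges its bond to C3 for a bond to C9, and H2 exchanges its bond to C2 for a bond to O8. C3-C2 rises to a double bond and C9-O8 drops to a single bond. At the saddle point the reacting atoms C2, C3, C7, C9, O8 and H2 form a ring of six atoms. One product is propene, with C3-C2 as its new double bond. The other is a hydroxy amide, in which C9 now bears a hydroxyl group made of O8 and the former H2, the amide carbon C7, the ethyl group and one hydrogen.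

Measured from the separated molecules, the two barriers share one level, B3LYP-D3(BJ)/def2-SVP in the gas phase, which also gave geometries and harmonic frequencies; in this class two molecules meet at the saddle point. Vibrations keep half a quantum each even at absolute zero: the zero-point energy; its change on the way to the saddle point goes into the barrier. With zero-point energy the barrier of this step reads 66.3 kcal/mol, in electronic energy 67.3 kcal/mol: they differ by the correction, -1.0 kcal/mol. Among 48 steps of this class the correction runs from -3.6 kcal/mol to -0.9 kcal/mol in four cases of five, with -2.1 kcal/mol as its median; the step told here lies inside that range. A margin of 1.5 kcal/mol around the electronic barrier less 2.1 kcal/mol took in at least four in five of these steps: keep it for a further step. What the median correction gives here, 65.2 kcal/mol, misses the computed 66.3 kcal/mol by 1.1 kcal/mol: inside the margin. On the same geometries the more reliable ωB97M-V/def2-TZVP gives this step an electronic barrier of 78.3 kcal/mol.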